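On the board we have `C[CH:6]=[N+:5]=[N-:9].CC(C)(C)[C:3]#[C:4]C>>CC(C)(C)[C:3]1=[C:4](C)[N:9]=[N:5][C@H:6]1C`. C6 carries a methyl group and one hydrogen, and N5 stands between C6 and N9. C3 carries the tert-butyl group, while C4 carries a methyl group. Two bonds form, C6-C3 and N9-C4. C6-N5 drops to a single bond and C3-C4 drops to a double bond. The product holds a five-membered ring of C3, C4, N9, N5 and C6. The step drawn here, read from left to right, is a 1,3-dipolar cycloaddition of a diazo compound to an alkyne.

What should we expect from the structures alone? The forecaster reasoned that C6 was the nucleophilic end of its partner and would prefer the alkyne carbon with the smaller group. It reasoned that this path set C6 against the tert-butyl group and should cost some extra energy. The forecaster reasoned that the alkyl groups on both alkyne carbons gave no strong polarisation to speed the step. The forecaster expected a barrier above that of the unsubstituted case. The forecaster reasoned that trading pi bonds for new sigma bonds would make the reaction energy negative. It argued that an alkyne should release more than an alkene, because a triple bond would end as a double bond. It thought the stabilisation of the complex would enlarge both numbers a little.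

Let us now ask how high the climb is, and we need a convention for that. The level is ωB97M-V/def2-TZVP//B3LYP-D3(BJ)/def2-SVP in the gas phase, the energies are given in electronic energy and a barrier is counted from the complex of the two partners, unless something else is named. The saddle point stands at a barrier of 22.9 kcal/mol at ωB97M-V/def2-TZVP//B3LYP-D3(BJ)/def2-SVP in the gas phase, in electronic energy, above the complex of the two partners. The blind forecast of 27.0 kcal/mol for the barrier in electronic energy above the complex of the two partners at ωB97M-V/def2-TZVP//B3LYP-D3(BJ)/def2-SVP in the gas phase proved 4.1 kcal/mol too high.

Let us keep the same saddle point and walk through the kinds of energy. With zero-point energy we have a barrier of 23.5 kcal/mol at ωB97M-V/def2-TZVP//B3LYP-D3(BJ)/def2-SVP in the gas phase, in electronic energy with zero-point energy, above the complex of the two partners. Going from electronic energy to electronic energy with zero-point energy at B3LYP-D3(BJ)/def2-SVP in the gas phase moves the barrier, counted from the complex of the two partners, by 0.6 kcal/mol: the two values count as about the same.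

The enthalpy of activation is the heat content of the saddle point minus that of the starting complex, with zero-point and thermal energy included in each. Enthalpy gives a barrier of 22.1 kcal/mol at ωB97M-V/def2-TZVP//B3LYP-D3(BJ)/def2-SVP in the gas phase, in enthalpy, above the complex of the two partners. Going from electronic energy to enthalpy at B3LYP-D3(BJ)/def2-SVP in the gas phase moves the barrier, counted from the complex of the two partners, by 0.8 kcal/mol: the two values count as about the same.

Free energy with harmonic modes comes out as a barrier of 27.2 kcal/mol at ωB97M-V/def2-TZVP//B3LYP-D3(BJ)/def2-SVP in the gas phase, in free energy (harmonic, 1 atm), above the complex of the two partners. Going from electronic energy to free energy (harmonic, 1 atm) at B3LYP-D3(BJ)/def2-SVP in the gas phase raises the barrier, counted from the complex of the two partners, by 4.3 kcal/mol. The other standard state gives a barrier of 27.2 kcal/mol at ωB97M-V/def2-TZVP//B3LYP-D3(BJ)/def2-SVP in the gas phase, in free energy (harmonic, 1 M), above the complex of the two partners. The treatment of the low modes then brings us to a barrier of 25.6 kcal/mol at ωB97M-V/def2-TZVP//B3LYP-D3(BJ)/def2-SVP in the gas phase, in free energy (low modes after Grimme, 1 atm), above the complex of the two partners. Going from electronic energy to free energy (low modes after Grimme, 1 atm) at B3LYP-D3(BJ)/def2-SVP in the gas phase raises the barrier, counted from the complex of the two partners, by 2.7 kcal/mol. In the other standard state we write a barrier of 25.6 kcal/mol at ωB97M-V/def2-TZVP//B3LYP-D3(BJ)/def2-SVP in the gas phase, in free energy (low modes after Grimme, 1 M), above the complex of the two partners.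

Now we keep the geometries and change only the level. On the geometries optimised at B3LYP-D3(BJ)/def2-SVP, the saddle point's and those of the minima on both sides, the barrier in electronic energy above the complex of the two partners in the gas phase comes to 21.3 kcal/mol at B3LYP-D3(BJ)/def2-SVP, 20.2 kcal/mol at B3LYP-D3(BJ)/6-31G(d), 24.4 kcal/mol at M06-2X/def2-TZVP and 22.9 kcal/mol at ωB97M-V/def2-TZVP. With B3LYP-D3(BJ)/def2-SVP as the reference, B3LYP-D3(BJ)/6-31G(d)//B3LYP-D3(BJ)/def2-SVP gives a barrier, counted from the complex of the two partners, that is 1.1 kcal/mol lower, in electronic energy in the gas phase. With B3LYP-D3(BJ)/def2-SVP as the reference, M06-2X/def2-TZVP//B3LYP-D3(BJ)/def2-SVP gives a barrier, counted from the complex of the two partners, that is 3.1 kcal/mol higher, in electronic energy in the gas phase.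

Next we turn to where the step leads. The step ends with a -51.1 kcal/mol reaction energy at ωB97M-V/def2-TZVP//B3LYP-D3(BJ)/def2-SVP in the gas phase, in electronic energy, between the minima at the two ends of the path. The geometry's own level has a -46.2 kcal/mol reaction energy at B3LYP-D3(BJ)/def2-SVP in the gas phase, in electronic energy, between the minima at the two ends of the path. The blind forecast of -52.0 kcal/mol for the reaction energy in electronic energy between the minima at the two ends of the path at ωB97M-V/def2-TZVP//B3LYP-D3(BJ)/def2-SVP in the gas phase proved 0.9 kcal/mol too low, which counts as a hit.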